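Which bonds have to be made and broken in `C[c:8]1[n:6][cH:10][cH:1][n:5][n:3]1.COC[C:4](C)=[CH2:9]>>COC[C@:4]1(C)[C@H:1]2[CH:10]=[N:6][C@:8](C)([N:3]=[N:5]2)[CH2:9]1`? C8-C9 and C1-C4 are the two that form, and no bond breaks. C8 and C1 are ring carbons of `Cc1nccnn1`. C9 and C4 are the two ends of the double bond of `C=C(C)COC`.

Where on the ring do the new bonds land? The ring has six atoms and runs C8, N6, C10, C1, N5, N3 and back to C8. C8 and C1 stand opposite each other, linked through N6 and C10 along one path and through N3 and N5 along the other. C8 carries the methyl group, while C1 and C10 each carry a hydrogen atom.

Which end of the double bond goes to which ring carbon? C9 is the methylene end, and it joins C8, the ring carbon with the methyl group. C4 carries a methyl group and the methoxymethyl group, and it joins C1. C4 thereby becomes a carbon with four carbon neighbours.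

What becomes of the other bonds at these atoms? C8-N3, C8-N6, N5-C1 and C10-C1 each drop to a single bond. N3-N5 and N6-C10 each rise to a double bond. C9-C4 drops to a single bond. Every atom of both reactants stays in the product.

What does the product look like? In `COC[C@@:4]1(C)[CH2:9][C@:8]2(C)[N:6]=[CH:10][C@H:1]1[N:5]=[N:3]2`, C1 and C8 are the two bridgeheads of a bicyclic skeleton, joined by three bridges of two atoms each. The bridge of C10 and N6 holds a double bond, the bridge of N5 and N3 holds a double bond, and the bridge of C4 and C9 holds none.

How high is the barrier to this step? Energies are electronic, at B3LYP-D3(BJ)/def2-SVP; the barrier is counted from the complex of the two partners; each number in a solvent rests on single points at the gas-phase geometries and is set against the gas phase; 0.5 kcal/mol or less counts as about the same. The calculation finds a barrier of 23.8 kcal/mol in the gas phase for this step. Acetonitrile lowers the barrier by 0.8 kcal/mol in the conductor-like model and lowers it by 0.4 kcal/mol in SMD: the second counts as about the same as in the gas phase. Toluene lowers the barrier by 0.4 kcal/mol in the conductor-like model and raises it by 0.5 kcal/mol in SMD: both count as about the same as in the gas phase. Acetonitrile and toluene leave the barrier about where the other does, 0.4 kcal/mol apart, both in the conductor-like model.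

And the atoms that react? Charges are IAO charges. The labelled atoms are the ring atoms C8, N6, C10, C1, N5 and N3 and the doubly bonded carbons C4 and C9, and the bonds that change at them are C8-C9, C1-C4, C9-C4, N3-N5, C8-N3, N5-C1, C8-N6, C10-C1 and N6-C10. Signs aside, the labelled atoms bear about as much charge at the transition state as at the reactant end of the path. In every 100 steps computed alike whose labelled atoms bear about as much charge, signs aside, at the transition state, acetonitrile in the conductor-like model lowers the barrier in 55, raises it in 12 and leaves it about the same in 33: this step belongs to the 55 with the lower barrier; in SMD acetonitrile leaves this step's barrier about the same.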